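Let us begin with what the forecaster has in front of it: the drawn structures and the bonds that change. It sees no energy, no length and no bond order from the calculation. We put the step on the board as it sees it: `Br[C:9]([CH:5]=[CH2:1])=[CH2:4].Fc1ccc([CH:3]=[O:8])cc1>>Fc1ccc([C@H:3]2[CH2:1][CH:5]=[C:9](Br)[CH2:4][O:8]2)cc1`.

As drawn, from left to right, this step is a hetero-Diels-Alder reaction of a diene with a heterodienophile.

Partner A is `[CH2:1]=[CH:5][C:9](=[CH2:4])Br`, which bears C1, C4, C5 and C9, and partner B is `[O:8]=[CH:3]c1ccc(F)cc1`, which bears C3 and O8.

Now we read the drawing slowly. C9 carries the bromine and sits between C5 and C4. C1 and C4 are the two methylene ends of the diene. C3 is the carbonyl carbon, joined to the fluorinated ring, and O8 is its oxygen. C1-C3 forms and C4-O8 forms, so a ring of six atoms closes in the product, with O8 among its members. In the drawing C5-C9 rises to a double bond, C1-C5 drops to a single bond, C9-C4 drops to a single bond and C3-O8 drops to a single bond.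

From here we follow the forecaster's reasoning. The forecaster reasoned that C3 would be the electrophilic site and, probably mistakenly, that C1 would be the more nucleophilic end of the diene, a role that more likely falls to C4. It reasoned, mistakenly, that the bromine on C9 would push electron density through the conjugated system toward C1, whereas resonance from that position pushes it toward C4. The forecaster thought O8 a poor partner for C4 at long range, with C4 attached to the carbon bearing the bromine. The forecaster expected C1-C3 to be considerably more advanced than C4-O8 at the transition state. It expected a short distance for the carbon-carbon contact and a clearly longer one for the carbon-oxygen contact.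

The barrier came next in its thinking. The forecaster argued that the fluorinated ring should activate the carbonyl group only moderately and that the diene should carry no strong donor. It also reasoned that no catalyst or solvent would assist. The forecaster guessed a figure for the barrier from these three points. The forecaster pictured one bond well on its way and the other only beginning. It concluded that such a transition state should be central between reactants and product.

Now to the calculation. The saddle point has a single imaginary frequency of 567i cm-1. We start with the carbon-carbon contact, where the optimised structure has C1-C3 measuring 2.10 Å at the transition state.

The forecast of 2.05 Å for C1-C3 came out 0.05 Å too short, which counts as a hit.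

The carbon-oxygen contact comes next, with C4-O8 measuring 1.93 Å.

The forecast of 2.45 Å for C4-O8 came out 0.52 Å too long.

The path then arrives at C1-C3 measuring 1.53 Å at the product end of the path and C4-O8 measuring 1.41 Å.

How far have the bonds come at the saddle point? Before we read anything off, a word on the measures: the charges are IAO charges and the bond orders are of Wiberg's kind, in the IAO basis, at B3LYP-D3(BJ)/def2-SVP. Within partner A we find a bond order of 1.42 for C5-C9 at the transition state, a bond order of 1.41 for C1-C5 and a bond order of 1.40 for C9-C4. The carbonyl bond of partner B shows a bond order of 1.39 for C3-O8. The forming bonds show a bond order of 0.44 for C1-C3 and a bond order of 0.43 for C4-O8. On average the two forming bonds stand at 44% of their change in bond order. At the transition state, C4-O8 and C1-C3 are about equally far along. The forecast that C1-C3 would be considerably more advanced than C4-O8 does not hold. We also read off a synchronicity of 0.99 at the transition state. The path runs in one stage, and along the path C4-O8 and C1-C3 change together. Charge passes between the partners as well: partner A has given up 0.17 e of charge at the transition state, and partner B has taken up 0.17 e of charge at the transition state.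

The blind forecast that the transition state would be central holds: the saddle point is central.

We turn to the energies, and what follows is electronic energy at ωB97M-V/def2-TZVP on geometries from B3LYP-D3(BJ)/def2-SVP in the gas phase, with each barrier counted from the separated molecules, wherever nothing else is named. The step as a whole carries a -24.5 kcal/mol reaction energy between the separate, relaxed molecules of the two sides, in electronic energy at ωB97M-V/def2-TZVP//B3LYP-D3(BJ)/def2-SVP in the gas phase.

Next we pull the transition state apart into its two partners. The electronic distortion energy of partner B at B3LYP-D3(BJ)/def2-SVP in the gas phase, 12.2 kcal/mol, is smaller than that of partner A, 28.3 kcal/mol. Set against those costs stands an electronic interaction energy of -19.0 kcal/mol between the two distorted partners at the transition state at B3LYP-D3(BJ)/def2-SVP in the gas phase. The 28.3 kcal/mol of electronic energy to distort partner A, the 12.2 kcal/mol of electronic energy to distort partner B and the electronic interaction energy of -19.0 kcal/mol between them add up to the barrier of 21.5 kcal/mol in electronic energy above the separated molecules at B3LYP-D3(BJ)/def2-SVP in the gas phase.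

The medium is the next question on the board. At B3LYP-D3(BJ)/def2-SVP, in electronic energy, a conductor-like polarizable continuum model of acetonitrile in place of the gas phase raises the barrier, counted from the separated molecules, by 1.1 kcal/mol. At B3LYP-D3(BJ)/def2-SVP, in electronic energy, the SMD (solvation model based on density) continuum model of acetonitrile in place of the gas phase moves the barrier, counted from the separated molecules, by 0.4 kcal/mol: the two values count as about the same.

Back in the gas phase, we line up the methods. On the geometries optimised at B3LYP-D3(BJ)/def2-SVP, the saddle point's and those of the minima on both sides, the barrier in electronic energy above the separated molecules in the gas phase comes to 21.5 kcal/mol at B3LYP-D3(BJ)/def2-SVP, 25.3 kcal/mol at B3LYP-D3(BJ)/def2-TZVP, 26.7 kcal/mol at M06-2X/def2-TZVP, 24.6 kcal/mol at ωB97X-D/def2-SVP and 26.9 kcal/mol at ωB97M-V/def2-TZVP.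

The blind forecast of 27.0 kcal/mol for the barrier in electronic energy above the separated molecules at ωB97M-V/def2-TZVP//B3LYP-D3(BJ)/def2-SVP in the gas phase came out 0.1 kcal/mol too high, which counts as a hit.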